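The step as drawn is `c1cccc2CC[N:2]([C@@H](c12)CCc1c[nH]c2c1cc(cc2)OC)C.[CH3:6][Br:9]>>c12[C@@H](CCc3c4cc(ccc4[nH]c3)OC)[N+:2]([CH3:6])(CCc1cccc2)C.[Br-:9]`. On the amine side, the reacting atom N2 is a ring nitrogen that carries a methyl group. Its two other neighbours are a ring methylene and a ring carbon bearing the two-carbon chain to the methoxy-substituted indole. On the other side, C6 carries three hydrogens and Br9. In the product N2-C6 is a new bond and C6-Br9 is lost; N2 bears a formal positive charge and Br9 stands alone as bromide.

As drawn, the step is an SN2 attack on an alkyl halide by a tertiary amine.

How high is the barrier of this step, and what does that number depend on? Which kind of energy is meant, and where does the count begin? For what follows, the zero is the isolated molecules, with gas-phase electronic energy, if nothing else is said. OrbMol v2 (a neural network potential) provided both geometries and energies. For the step as drawn the calculation finds a barrier of 19.1 kcal/mol, in electronic energy, above the separate molecules. A single initial conformer lies behind the barrier.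

What does the next kind of energy make of this saddle point? In the treatment of low modes after Grimme, each vibration's entropy lies between that of a harmonic oscillator and that of a free rotor, and the softer the vibration, the closer to the rotor; zero-point energy and enthalpy stay harmonic. Free energy (Grimme's treatment of low modes, at 298 K and 1 atm) in place of electronic energy raises the barrier from the isolated molecules by 13.3 kcal/mol. The saddle point then stands at a barrier of 32.4 kcal/mol, in free energy, above the isolated molecules.

Where else can the count begin? The two partners can also be taken as one assembly, and this gives a second zero. From the complex of both partners the electronic barrier is 5.4 kcal/mol higher than from the separated molecules. The second count comes to a barrier of 24.5 kcal/mol, in electronic energy, above the two partners' complex. Its counterpart for the other kind of energy is a barrier of 27.3 kcal/mol, in free energy, above the complex of both partners. The potential approximates ωB97M-V in def2-TZVPD.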